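What does "the barrier" of this step mean, when one saddle point can be quoted as several different numbers?

Let us begin with the structures as drawn: `O=C[c:6]1[cH:9][cH:4]o[cH:3]1.FC(F)C[CH:8]=[O:7]>>O=C[C:6]1=[CH:9][C@H:4]2O[C@@H:3]1[O:7][C@@H:8]2CC(F)F`. In the furan ring a formyl group stands on C6, which is bonded to C3 and C9. C3 and C4 are the two carbons joined to the ring oxygen. In the second molecule the aldehyde offers C8 and O7, and C8 carries a chain that ends in two fluorines. Two bonds form, C4-C8 and C3-O7. C8-O7 drops to a single bond, and C9-C6 rises to a double bond. The reacting atoms make up a ring of six atoms at the transition state.

As drawn, from left to right, this step is a hetero-Diels-Alder reaction of a diene with a heterodienophile.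

The forecaster reasoned that the formyl group on C6 would pull electron density out of the diene. It thought the aldehyde carbonyl would be a weak partner. It expected the furan ring to give up its delocalization at a cost, and it judged the difluoroethyl chain too remote to help much. A reluctant step should result. The forecaster reasoned that turning two pi bonds into two sigma bonds would be favorable. It expected the lost delocalization and the price of the bridged ring to eat into that gain. The product should therefore lie below the separated molecules in electronic energy.

Any comparison of numbers needs a stated convention. Here the level is ωB97M-V/def2-TZVP//B3LYP-D3(BJ)/def2-SVP in the gas phase, energies are told in electronic energy and a barrier is measured from the separated molecules, save where something else is named. For the bare saddle point the calculation gives a 25.7 kcal/mol barrier at ωB97M-V/def2-TZVP//B3LYP-D3(BJ)/def2-SVP in the gas phase, in electronic energy, above the separated molecules. The blind forecast of 26.0 kcal/mol for the barrier in electronic energy above the separated molecules at ωB97M-V/def2-TZVP//B3LYP-D3(BJ)/def2-SVP in the gas phase was 0.3 kcal/mol too high, which counts as a hit.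

Now walk through the kinds of energy, one at a time. The first addition brings a 27.6 kcal/mol barrier at ωB97M-V/def2-TZVP//B3LYP-D3(BJ)/def2-SVP in the gas phase, in electronic energy with zero-point energy, above the separated molecules. Next comes a 26.7 kcal/mol barrier at ωB97M-V/def2-TZVP//B3LYP-D3(BJ)/def2-SVP in the gas phase, in enthalpy, above the separated molecules. The step to free energy is the one to watch, and here the calculation has a 41.3 kcal/mol barrier at ωB97M-V/def2-TZVP//B3LYP-D3(BJ)/def2-SVP in the gas phase, in free energy (harmonic, 1 atm), above the separated molecules. At the geometry's own level, going from electronic energy to free energy (harmonic, 1 atm) at B3LYP-D3(BJ)/def2-SVP in the gas phase raises the barrier, counted from the separated molecules, by 15.6 kcal/mol. A different treatment of the low modes yields a 41.8 kcal/mol barrier at ωB97M-V/def2-TZVP//B3LYP-D3(BJ)/def2-SVP in the gas phase, in free energy (low modes after Grimme, 1 atm), above the separated molecules.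

The standard state of a free energy says at which pressure or concentration each molecule is counted, and for a dissolved species that reference is a fixed molar concentration. Changing it yields a 39.4 kcal/mol barrier at ωB97M-V/def2-TZVP//B3LYP-D3(BJ)/def2-SVP in the gas phase, in free energy (harmonic, 1 M), above the separated molecules. With both changes in place the figure is a 39.9 kcal/mol barrier at ωB97M-V/def2-TZVP//B3LYP-D3(BJ)/def2-SVP in the gas phase, in free energy (low modes after Grimme, 1 M), above the separated molecules.

The level of theory can be varied too. Keeping the structures of the saddle point and of the minima on both sides as B3LYP-D3(BJ)/def2-SVP gave them, the barrier in electronic energy above the separated molecules in the gas phase is 23.7 kcal/mol at B3LYP-D3(BJ)/def2-SVP, 24.8 kcal/mol at M06-2X/6-311+G(d,p), 21.9 kcal/mol at M06-2X/6-31G(d), 26.8 kcal/mol at ωB97X-D/6-311+G(d,p) and 25.7 kcal/mol at ωB97M-V/def2-TZVP. Each of these can be read as a shift. To start, set against B3LYP-D3(BJ)/def2-SVP, M06-2X/6-311+G(d,p)//B3LYP-D3(BJ)/def2-SVP raises the barrier, counted from the separated molecules, by 1.1 kcal/mol; both barriers are in electronic energy in the gas phase. The second pairing is next: set against B3LYP-D3(BJ)/def2-SVP, M06-2X/6-31G(d)//B3LYP-D3(BJ)/def2-SVP lowers the barrier, counted from the separated molecules, by 1.8 kcal/mol; both barriers are in electronic energy in the gas phase. The remaining comparison is this one: set against B3LYP-D3(BJ)/def2-SVP, ωB97X-D/6-311+G(d,p)//B3LYP-D3(BJ)/def2-SVP raises the barrier, counted from the separated molecules, by 3.1 kcal/mol; both barriers are in electronic energy in the gas phase.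

Finally, the step leads to its product. The two sides show a reaction energy of 0.2 kcal/mol at ωB97M-V/def2-TZVP//B3LYP-D3(BJ)/def2-SVP in the gas phase, in electronic energy, between the separate, relaxed molecules of the two sides. The blind forecast of -6.0 kcal/mol for the reaction energy in electronic energy between the separate, relaxed molecules of the two sides at ωB97M-V/def2-TZVP//B3LYP-D3(BJ)/def2-SVP in the gas phase was 6.2 kcal/mol too low. The path itself has a reaction energy of 7.3 kcal/mol at ωB97M-V/def2-TZVP//B3LYP-D3(BJ)/def2-SVP in the gas phase, in electronic energy, between the minima at the two ends of the path. The geometry's own level has a reaction energy of 12.5 kcal/mol at B3LYP-D3(BJ)/def2-SVP in the gas phase, in electronic energy, between the minima at the two ends of the path.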